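On one side of this step stands an imine, `[CH2:9]=[N:8]C`, in which a methyl group sits on N8 and C9 is a bare methylene end doubly bonded to N8. On the other stands an enol, `C[C:3](C)=[CH:5]O`, in which C3 carries two methyl groups and is doubly bonded to C5, while C5 carries a hydroxyl group and one hydrogen. Neither partner bears a formal charge. The reaction as drawn is `C[N:8]=[CH2:9].C[C:3](C)=[CH:5]O>>C[N:8]1[CH2:9][C:3](C)(C)[CH:5]1O`. C9-C3 forms and N8-C5 forms; C3-C5 drops to a single bond, and C9-N8 drops to a single bond. The drawn product holds a four-membered ring. In that ring the methylene C9 links N8 to C3, C3 keeps both of its methyl groups, and C5 keeps its hydroxyl group and is now joined to N8.

From these structures one would expect the polarity of the two partners to decide the sequence. The forecaster argued that a synchronous closure of two new bonds in a four-membered ring would be disfavoured. It reasoned that the hydroxyl group on C5 would push electron density onto C3. The forecaster judged that the two methyl groups on C3 would enrich it further, which is probably mistaken, since they tend to push π density toward C5 instead. The imine was thought to be polarized the other way, with C9 as its electrophilic carbon and N8 ready to accept negative charge. C3 was expected to attack C9 as the natural first event, which would leave C5 as an oxygen-stabilized cationic center and N8 electron-rich. Only then should N8 swing onto C5 to close the ring. The forecaster assumed that such a charge-separated arrangement would not become a true intermediate. It concluded that a single saddle point would be crossed in two stages, with C9-C3 dominating the passage and N8-C5 forming in the collapse behind it. The barrier should reflect opposing effects: the forbidden-type cycloaddition and the charge separation would raise it, while the match of nucleophile and electrophile would lower it somewhat. The forecaster reasoned that the transition state should be late, since the first bond would have to be largely made before the second could start.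

The discussion now leaves the structures for the calculated path. Throughout, the level is B3LYP-D3(BJ)/def2-SVP in the gas phase and the energies are given in electronic energy, unless something else is named; a barrier is counted from the complex of the two partners. The bond orders are of Wiberg's kind, in the IAO basis and the charges are IAO charges.

What there is to look at in the molecule is the pair of contacts that will become C9-C3 and N8-C5. 5% into the stretch of the path in which the bonds change, the electronic energy at B3LYP-D3(BJ)/def2-SVP in the gas phase stands at 38.0 kcal/mol above the complex of the two partners; C9-C3 is 2.25 Å long (bond order 0.09), N8-C5 is 2.44 Å long (0.03).

Where on this path does the saddle point lie, and what is its height? The transition state lies at 37% of the stretch of the path in which the bonds change. The saddle point presents a barrier of 67.0 kcal/mol in electronic energy above the complex of the two partners at B3LYP-D3(BJ)/def2-SVP in the gas phase. Beside it the calculation places a barrier of 65.9 kcal/mol in electronic energy above the complex of the two partners at ωB97M-V/def2-TZVP//B3LYP-D3(BJ)/def2-SVP in the gas phase. For the height, the blind forecast of 30.0 kcal/mol for the barrier in electronic energy above the complex of the two partners at B3LYP-D3(BJ)/def2-SVP in the gas phase lies 37.0 kcal/mol under the calculated value. The blind forecast that the transition state would be late does not hold: judged by how far the bond changes have come, the transition state is early.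

Do the two new bonds change together or one after the other? C9-C3 reaches half of its change at 38% of the stretch of the path in which the bonds change. N8-C5 reaches half of its change at 48% of that stretch. On the sequence, the blind forecast that C9-C3 would change before N8-C5 along the path has the numbers leaning in its favour: they put C9-C3 ahead, though not by enough on every measure for a firm call. Turning to the form of the profile, the forecast that the path would run in two stages does not hold: the path runs in one stage.

The remaining place to look at stands on the far side of the saddle point, and the same two contacts are again the thing to read there. 73% into the stretch of the path in which the bonds change, the electronic energy at B3LYP-D3(BJ)/def2-SVP in the gas phase stands at 33.2 kcal/mol above the complex of the two partners; C9-C3 is 1.65 Å long (bond order 0.92), N8-C5 is 1.89 Å long (0.75). At 73% of that stretch the path is not yet at its end: the energy there lies 40.2 kcal/mol above the minimum at the product end of the path. The calculation gives a reaction energy of -7.0 kcal/mol in electronic energy between the minima at the two ends of the path at B3LYP-D3(BJ)/def2-SVP in the gas phase.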